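On seeing the two structures, the forecaster thought of an insertion in which the nitrogen chain would take up the formyl carbon and its hydrogen in a single event. The molecules need naming before that reasoning is retold: partner A is `[H]/[N:4]=[NH+:5]\[NH-:1]`, which bears N1, N4 and N5, and partner B is `C[CH:3]=O`, which bears C3 and H3. As drawn, the aldehyde carbon C3 carries a methyl group, the carbonyl oxygen and H3. The three-nitrogen chain carries a formal negative charge on N1 and a formal positive charge on the middle atom N5. In the product `C[C:3](=O)[NH:1][NH:5][NH2:4]` the chain is attached to the acyl carbon through N1, and the former H3 sits on N4 at the other terminus. The whole labelled change is `C[CH:3]=O.[H]/[N:4]=[NH+:5]\[NH-:1]>>C[C:3](=O)[NH:1][NH:5][NH2:4]`.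

The forecaster reasoned that the formally anionic nitrogen should be a strong nucleophile toward an open carbonyl carbon. It reasoned that the cationic middle nitrogen should make the other chain terminus a ready acceptor for the migrating hydrogen. The forecaster argued that the bonds gained would outweigh the bonds given up, and that this balance should pull the saddle point toward the reactant side. It thought that the hydrogen transfer would hold the saddle point back from that side, so a central transition state was expected. The new bond to carbon was expected to be stretched only somewhat beyond its final value at the saddle point, while the hydrogen was expected to lie roughly midway between its two partners. The forecaster assumed that the charge-separated chain would be highly activated, and that some attraction would already be spent in the complex from which the barrier is counted. A barrier below that of ordinary pericyclic insertions was expected.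

Turning to the optimised saddle point, the reacting atoms N1, N5, N4, H3 and C3 form a ring of five atoms, and the path runs in one stage. The geometry there has N1-C3 at 2.04 Å at the transition state, to be set beside N1-C3 at 1.38 Å at the product end of the path. On this distance, the blind forecast of 1.75 Å for N1-C3 at the transition state was 0.29 Å too short. The hydrogen is found with N4-H3 at 1.41 Å and C3-H3 at 1.34 Å. The forecast of 1.45 Å for N4-H3 was 0.04 Å too long, which counts as a hit. The vibrational analysis yields a single imaginary frequency of 1271i cm-1; within that mode, N4-H3 makes up 49% of the stretching of the three forming and breaking bonds in the imaginary mode, and N1-C3 makes up 1% of the stretching of the three forming and breaking bonds in the imaginary mode.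

How far have the bonds come at this point? For the quantities used to answer, charges are IAO charges and bond orders are Wiberg bond orders in the IAO basis, at B3LYP-D3(BJ)/def2-SVP. By that measure, N1-C3 has made 34% of its change in bond order at the transition state, N4-H3 has made 44% of its change in bond order, and C3-H3 has made 42% of its change in bond order. The same analysis returns a synchronicity of 0.93 at the transition state, and the three forming and breaking bonds have made 40% of their change in bond order on average at the transition state. Regarding the place of the saddle point along the path, the blind forecast that the transition state would be central holds: the transition state is central.

The energies remain, and their convention comes with them: what follows is electronic energy at ωB97M-V/def2-TZVP on geometries from B3LYP-D3(BJ)/def2-SVP in the gas phase wherever nothing else is named, with each barrier counted from the complex of the two partners. Between the two end points the calculation finds a reaction energy in electronic energy between the minima at the two ends of the path at ωB97M-V/def2-TZVP//B3LYP-D3(BJ)/def2-SVP in the gas phase that comes to -35.9 kcal/mol. The climb to the five-membered saddle point comes out as a barrier of 41.0 kcal/mol in electronic energy above the complex of the two partners at ωB97M-V/def2-TZVP//B3LYP-D3(BJ)/def2-SVP in the gas phase. Against that figure, the blind forecast of 14.0 kcal/mol for the barrier in electronic energy above the complex of the two partners at ωB97M-V/def2-TZVP//B3LYP-D3(BJ)/def2-SVP in the gas phase was 27.0 kcal/mol too low.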